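`CCO[C:5]1=[C:1](C(=O)OC)[C@@H:7]2CC[C@H:2]1[C:8]2=[O:3]`

On the board, an ethoxy group sits on C5 and a methyl ester group on C1, the two ends of the ring double bond, and the ketone carbon C8 is bonded to both C7 and C2, each next to one of those double-bond carbons: `CCO[C:5]1=[C:1](C(=O)OC)[C@@H:7]2CC[C@H:2]1[C:8]2=[O:3]>>CCO[C:5]1=[CH:2]CC[CH:7]=[C:1]1C(=O)OC.[C-:8]#[O+:3]`. C1, C5, C2 and C7 belong to a six-membered ring completed by two methylene carbons, and C8 bridges across it. The step drawn here, read from left to right, is a cheletropic loss of carbon monoxide from a cyclic ketone to a diene.

Let us read what the drawing demands. Two bonds break, C7-C8 and C2-C8, and C8 leaves with O3. On the ring side, C7-C1 rises to a double bond, C5-C2 rises to a double bond, and C1-C5 drops to a single bond, while in the departing unit C8-O3 rises to a triple bond. That leaves us with open questions. Do C7-C8 and C2-C8 go in one stage or in two? How evenly do they go? Where on the path does the saddle point stand? How high is it, and where does the step end?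

We begin with the reactant, which has C7-C8 measuring 1.54 Å at the reactant end of the path and C2-C8 measuring 1.55 Å. The optimised saddle point has 2.06 Å for C7-C8 and 2.17 Å for C2-C8 at the transition state. How far has each bond come by bond order? By bond order is meant the Wiberg bond order in the IAO basis, by charge the IAO charge, at B3LYP-D3(BJ)/def2-SVP. C7-C8 stands at 55% of its change in bond order at the transition state, and C2-C8 stands at 62% of its change in bond order. The two breaking bonds have made 58% of their change in bond order on average, and the computed path gives a synchronicity of 0.94 at the transition state.

What of the ring bonds at that point? There we find a C7-C1 bond order of 1.33 at the transition state, a C5-C2 bond order of 1.36 and a C1-C5 bond order of 1.26. The departing unit carries a C8-O3 bond order of 2.23. The transition state is central, and along the path the bonds change in one stage.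

Now for the height of the climb. Unless something else is named, barriers are counted from the minimum at the reactant end of the path and given in electronic energy, in the gas phase, at ωB97M-V/def2-TZVP//B3LYP-D3(BJ)/def2-SVP. The climb comes out as a barrier of 39.7 kcal/mol in electronic energy above the minimum at the reactant end of the path at ωB97M-V/def2-TZVP//B3LYP-D3(BJ)/def2-SVP in the gas phase. Where does the path end? The calculation closes it with a 7.6 kcal/mol reaction energy in electronic energy between the minima at the two ends of the path at ωB97M-V/def2-TZVP//B3LYP-D3(BJ)/def2-SVP in the gas phase.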